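A: Begin with what the forecaster could see. It had the drawn structures, the list of bonds that change, and the questions. It had no length, no bond order and no energy. The reactant is `C=[C:5]([NH:8][C:1]#N)[N:6](C)N`, and the products are `C[N:6](N)[C:1]#N` and `C=[C:5]=[NH:8]`.

B: Read the drawing for me.

A: In the reactant C5 carries N8 and N6, and N8 carries the cyano carbon C1. In the products C1 sits on N6. N6-C1 forms, N8-C1 breaks and N6-C5 breaks. The reacting atoms C1, N8, C5 and N6 make a ring of four atoms at the transition state.

B: What did the forecaster make of the barrier?

A: The forecaster pictured the cyano carbon bending to accept the lone pair of N6 inside that small ring. It reasoned that attack through the cyano pi system would make the shift cheaper than an alkyl shift. The forecaster thought that the four-centre geometry and the loss of conjugation would nevertheless keep the barrier high.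

B: And the two breaking bonds?

A: The forecaster reasoned that attack on C1 would make N6 ammonium-like and so weaken N6-C5. It expected that bond to be considerably stretched at the transition state. N8-C1 should be stretched less, in the forecaster's view, with the cyano carbon shared between the two nitrogens in a bent arrangement.

B: Where did it place the transition state between the two sides?

A: The forecaster argued that the ring bonds would be far along in their cleavage. It concluded that the transition state should look like the fragments, and it guessed late.

B: Then say whose numbers come next.

The energies are electronic energies at B3LYP-D3/TZVP in the gas phase, each side as the set optimised it, each molecule on its own: the energies and the saddle point come from the RGD1 data set, which assigned the saddle point to this reaction with a trained classifier and reports no path followed from it at a DFT level. Ours are the bond orders (Wiberg, IAO basis) and the IAO charges, at B3LYP-D3(BJ)/def2-SVP on the set's geometries.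

A: Take the cyano carbon and its old partner. The optimised saddle point has an N8-C1 distance of 2.26 Å at the transition state. On that distance, the forecast of 1.65 Å for N8-C1 is 0.61 Å shorter than the calculated value.

B: And the bond from C5 to the hydrazine nitrogen?

A: There the geometry shows an N6-C5 distance of 1.62 Å. The forecast of 2.00 Å for N6-C5 is 0.38 Å longer than the calculated value.

B: Set the two side by side.

A: N6-C5 at the transition state, 1.62 Å, is shorter than N8-C1, 2.26 Å. The new bond completes the ring, with an N6-C1 distance of 1.43 Å at the transition state.

B: Do the bond orders speak to the same bonds?

A: They do: the bond order of N6-C5 at the transition state, 0.71, is larger than that of N8-C1, 0.13. The forming bond appears as N6-C1 with a bond order of 0.97 at the transition state, and the fourth side of the ring as N8-C5 with a bond order of 1.51.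

B: How far has each bond come?

A: In shares of the change: N6-C1 stands at 81% of its change in bond order, and N8-C1 stands at 88% of its change in bond order. For the third bond, N6-C5 stands at 33% of its change in bond order.

B: Which comparisons does that allow?

A: Two. At the transition state, N6-C1 is further along than N6-C5. Likewise, at the transition state, N8-C1 is further along than N6-C5. The spread among the three is expressed as a synchronicity of 0.75 at the transition state.

B: And the average?

A: The three forming and breaking bonds have made 67% of their change in bond order on average at the transition state. As to the position of the saddle point, the blind forecast that the transition state would be late holds: this is a late transition state.

B: Now the energies. What separates the two sides?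

A: The fragmentation has a reaction energy that comes to 25.8 kcal/mol.

B: And the back reaction?

A: It faces a reverse barrier of 36.5 kcal/mol above the separate products.

B: How high is the forward climb?

A: The calculation gives a barrier of 62.4 kcal/mol above the reactant. Concerning this height, the blind forecast of 65.0 kcal/mol for the barrier lies 2.6 kcal/mol over the calculated value.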